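`FC(F)(F)[C:2]1=[CH:8][C@@H:9](F)[O:7]1>>FC(F)(F)[C:2](/[CH:8]=[CH:9]/F)=[O:7]`

`CC[C@H:9]1[CH:8]=[C:2](C(F)(F)F)[O:7]1>>CC/[CH:9]=[CH:8]/[C:2](C(F)(F)F)=[O:7]`

Each of the two reactions drawn here, read from left to right, is a four-electron ring opening of a 2H-oxete.

What stays the same in the fluoro member and the ethyl member is the ring and its trifluoromethyl group. Each starting molecule is a four-membered ring of O7, C2, C8 and C9, with a double bond between C2 and C8. C2 carries the trifluoromethyl group and is also bonded to the ring oxygen O7. C8 carries one hydrogen. C9 is the saturated ring carbon, a stereocentre with one hydrogen, and it closes the ring back to O7. In both reactions O7-C9 breaks, no new bond between two separate atoms forms, and the ring becomes an open chain. Along that chain, O7-C2 rises to a double bond, C8-C9 rises to a double bond, and C2-C8 drops to a single bond. The one group that is changed sits on C9: a fluorine atom in the fluoro member, an ethyl group in the ethyl member. C9 is an end of the breaking bond, so the group stands directly on a reacting atom. Each product is a trifluoromethyl ketone with C2 as its carbonyl carbon and an alkene between C8 and C9, which bears fluorine in the fluoro member and ethyl in the ethyl member. Both alkenes are drawn trans.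

The zero of both barriers is the reactant at its lowest located minimum; at 1.0 kcal/mol or less a gap counts as too close to call; each structure is the one optimised in the gas phase, and the solvent model is laid on it by a single point; the numbers compared are electronic energies at B3LYP-D3(BJ)/def2-SVP.

The barriers in the gas phase are 17.7 kcal/mol for the fluoro member and 22.4 kcal/mol for the ethyl member; the fluoro member's is the lower by 4.7 kcal/mol.

In a conductor-like polarizable continuum model of toluene the barrier is 17.3 kcal/mol for the fluoro member and 21.1 kcal/mol for the ethyl member, a gap of 3.8 kcal/mol with the fluoro member as the lower.

The barriers move by -0.4 kcal/mol for the fluoro member and by -1.3 kcal/mol for the ethyl member between the gas phase and the conductor-like model of toluene; the gap between the two, counted as the ethyl member's barrier less the fluoro member's, changes from +4.7 kcal/mol to +3.8 kcal/mol, by 0.9 kcal/mol.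

With 368 pairs of 264 reactions of this class counted, the same change of medium moves a barrier by 1.0 kcal/mol in the median and a pair's gap by 0.2 kcal/mol, sizes without sign; eight of ten gaps move by 0.5 kcal/mol or less; of the 296 pairs whose gap is called in the gas phase, the order is kept in the conductor-like model of toluene by 289, turned round by none and too close to call for 7; the count holds this pair too.

If a further pair of this class is in question, the estimate of the gap in the conductor-like model of toluene is the gap in the gas phase, to within 0.5 kcal/mol in eight cases of ten; against a gap's 0.2 kcal/mol, a barrier's own median move is 1.0 kcal/mol: twice as much or more; the 0.5 kcal/mol comes from the spread of the gaps' moves and holds nothing of the error of the continuum model.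

The gap of this pair moves by 0.9 kcal/mol, which lies beyond the 0.5 kcal/mol of eight in ten; the fluoro member has the lower barrier in the gas phase and in the conductor-like model of toluene alike: the order holds.

How often such an estimate holds was counted on some computed cases of the class; for further cases it may hold less often.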